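Right, I take this one from the top. I start at the reactant end, with `COC(=O)c1ccc([C:3](=[O:6])[N:1](C)[SiH3:2])cc1`. I read it atom by atom. A benzene ring carries two groups, para to each other. One is a methyl ester, and I set it aside: none of its bonds is drawn as changing. The other group starts at C3, the carbon joined to the ring. C3 holds a double bond to O6 and a single bond to N1. N1 has three neighbours: C3, a methyl carbon and Si2. Si2 carries three hydrogens, and N1 is its one neighbour among the heavy atoms. O6 has C3 as its one neighbour. Nothing here bears a formal charge.

Now the whole step as drawn: `COC(=O)c1ccc([C:3](=[O:6])[N:1](C)[SiH3:2])cc1>>COC(=O)c1ccc(/[C:3]([O:6][SiH3:2])=[N:1]\C)cc1`. I compare the two sides label by label. On the right, Si2 sits on O6. O6 now has two neighbours, C3 and Si2. N1 also has two, C3 and the methyl carbon. So Si2-N1 breaks and Si2-O6 forms: one bond of each kind. C3 stays bonded to both N1 and O6, and to the ring as well. N1-C3 rises to a double bond. C3-O6 drops to a single bond. The atoms I have to follow are Si2, N1, C3 and O6. The step drawn here, read from left to right, is a 1,3-shift of a silyl group from nitrogen to oxygen.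

That settles the drawing. Now I need numbers. The level is B3LYP-D3(BJ)/def2-SVP in the gas phase and the energies are given in electronic energy, unless something else is named; a barrier is counted from the minimum at the reactant end of the path. Bond orders are Wiberg bond orders in the IAO basis. Along the path the bonds change in one stage.

I watch Si2 and its two partners, N1 and O6. 2% into the stretch of the path in which the bonds change, the electronic energy at B3LYP-D3(BJ)/def2-SVP in the gas phase stands at 1.7 kcal/mol above the minimum at the reactant end of the path; Si2-O6 is 2.43 Å long (bond order 0.12), Si2-N1 is 1.81 Å long (0.77).

Where does the transition state lie? The transition state comes at 48% of the stretch of the path in which the bonds change.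

How far have the bond changes come there? Judged by how far the bond changes have come, the transition state is central.

How high is that point? The calculation finds a barrier in electronic energy above the minimum at the reactant end of the path at B3LYP-D3(BJ)/def2-SVP in the gas phase that comes to 11.9 kcal/mol. Beside it stands a barrier in electronic energy above the minimum at the reactant end of the path at ωB97M-V/def2-TZVP//B3LYP-D3(BJ)/def2-SVP in the gas phase that comes to 10.3 kcal/mol.

What do Si2-O6 and Si2-N1 look like at the transition state? 48% into the stretch of the path in which the bonds change, the electronic energy at B3LYP-D3(BJ)/def2-SVP in the gas phase stands at 11.9 kcal/mol above the minimum at the reactant end of the path; Si2-O6 is 1.92 Å long (bond order 0.46), Si2-N1 is 2.01 Å long (0.47).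

The point at 48% of that stretch is not the path's end: its energy stands 7.3 kcal/mol above the minimum at the product end of the path. The step comes with a 4.6 kcal/mol reaction energy in electronic energy between the minima at the two ends of the path at B3LYP-D3(BJ)/def2-SVP in the gas phase.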